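Take the step as drawn: `[NH:3]=[NH+:2][NH-:6].COC(=O)[CH:1]=[CH2:8]>>COC(=O)[C@@H:1]1[NH:6][NH:2][NH:3][CH2:8]1`. What sits on the atoms that react? Start with the carbons. C1 and C8 share a double bond. C1 carries one hydrogen and the ester group, a methyl ester attached through its carbonyl carbon. C8 is a methylene end, with two hydrogens and no other group on it.

Now look at the other partner, `[NH:3]=[NH+:2][NH-:6]`. What do you see? You see a chain of three nitrogens with no carbon in it, and each nitrogen carries one hydrogen. N3 stands at one end, with a double bond to N2 and no formal charge. N2 stands in the middle and bears the formal plus charge. N6 stands at the other end and bears the formal minus charge.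

Which end meets which carbon? Read it off the product, `COC(=O)[C@H:1]1[CH2:8][NH:3][NH:2][NH:6]1`. N3 is bonded to C8, and N6 is bonded to C1, so the ester group stands on the ring carbon next to N6. You can walk round the ring from C1 through N6, N2, N3 and C8 and back to C1, so this ring has five members. Two bonds form here, N3-C8 and N6-C1. Meanwhile N3-N2 drops to a single bond, and C8-C1 drops to a single bond. The product carries no formal charges, and C1 is now a stereocentre.

What does the saddle point between these structures look like? The transition state is endo, with the ester carbonyl group s-cis to the reacting C8-C1 double bond, and its reacting atoms form a ring of five atoms. How high does this step stand?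

Each number in a solvent rests on single points at the gas-phase geometries, in electronic energy at B3LYP-D3(BJ)/def2-SVP, and is set against the gas phase; the barrier is counted from the complex of the two partners; up to 0.5 kcal/mol counts as about the same. The calculation gives this step a barrier of 14.2 kcal/mol in the gas phase. With the conductor-like model, acetonitrile lowers the barrier by 1.0 kcal/mol; toluene lowers it by 0.5 kcal/mol: the second counts as about the same as in the gas phase. With SMD, acetonitrile lowers the barrier by 2.1 kcal/mol; toluene lowers it by 1.4 kcal/mol. Between the conductor-like model and SMD the barrier differs most for acetonitrile: by 1.1 kcal/mol, SMD's being the lower. The charges are IAO charges. The labelled atoms are the three nitrogens N2, N3 and N6 and the two former double-bond carbons C1 and C8: at them N3-C8 and N6-C1 form, and N3-N2 and C8-C1 drop to single bonds. Signs aside, the labelled atoms bear 0.27 e less charge at the transition state than at the reactant end of the path. Take 100 steps computed alike whose labelled atoms bear over 0.10 e less charge, signs aside, at the transition state: acetonitrile in the conductor-like model lowers the barrier in 31 of them, leaves it about the same in 35 and raises it in 34; this step is among the 31 with the lower barrier; in SMD acetonitrile lowers this step's barrier.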